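`C/[N:9]=[N+:3](\C)[N-:6]C(=O)C(F)F.Cl[C:4]#[CH:8]>>C[N:9]1[N:3](C)[N:6](C(=O)C(F)F)[CH:8]=[C:4]1Cl`

`C/[N:9]=[N+:3](\C)[N-:6]C(=O)CC#N.Cl[C:4]#[CH:8]>>C[N:9]1[N:3](C)[N:6](C(=O)CC#N)[CH:8]=[C:4]1Cl`

The pair shown is made of two reactions of a single class: from left to right as drawn, a 1,3-dipolar cycloaddition of an azimine to an alkyne each time.

Both reactions have the same alkyne on the left-hand side, with chlorine on C4 and hydrogen on C8. Beside it stands an azimine, a chain of three nitrogen atoms in the order N9, N3, N6. N9 carries a methyl group and is doubly bonded to N3; N3 carries a second methyl group and the positive charge; N6 carries the negative charge and an acyl group. The right-hand side of each reaction is one neutral molecule, built around a five-membered ring of N9, N3, N6, C8 and C4. Two bonds are new there: N9-C4 and N6-C8 close the ring. N9-N3 drops to a single bond, and C4-C8, a triple bond on the left-hand side, is a double bond on the right-hand side. No bond between labelled atoms is gone. The one changed group is attached to the carbonyl carbon of the acyl group: a difluoromethyl group in the difluoromethyl member, a cyanomethyl group in the cyanomethyl member. That carbonyl carbon is bonded to N6 on both sides of each reaction, so the changed group stands further off, separated from N6 by the carbonyl carbon.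

Right-hand side less left-hand side, taken between the separate, relaxed molecules of the two sides: that is either member's reaction energy; which member has the lower, that is the more negative, reaction energy is said only for differences above 1.0 kcal/mol; the same structures, those optimised at B3LYP-D3(BJ)/def2-SVP, are used at both levels; only the level changes; the reaction energies stay electronic and in the gas phase.

At B3LYP-D3(BJ)/def2-SVP the reaction energy of the difluoromethyl member is -69.5 kcal/mol and that of the cyanomethyl member -66.9 kcal/mol; the difference comes to 2.6 kcal/mol, and the lower value belongs to the difluoromethyl member.

The reaction energies at B3LYP-D3(BJ)/def2-TZVP are -59.6 kcal/mol (the difluoromethyl member) and -58.5 kcal/mol (the cyanomethyl member); the difference comes to 1.1 kcal/mol, and the lower value belongs to the difluoromethyl member.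

Subtracting the difluoromethyl member's reaction energy from the cyanomethyl member's gives the energy of a formal exchange: the cyanomethyl member's reaction forwards, the difluoromethyl member's backwards.

Between B3LYP-D3(BJ)/def2-SVP and B3LYP-D3(BJ)/def2-TZVP the shifts in reaction energy are +9.9 kcal/mol for the difluoromethyl member, +8.4 kcal/mol for the cyanomethyl member; with its sign, the difference is +2.6 kcal/mol before and +1.1 kcal/mol after the change, 1.5 kcal/mol apart.

From 377 reactions of this class 570 pairs were formed and counted: by size, reaction energies shift by 9.5 kcal/mol in the median and differences change by 1.1 kcal/mol; eight in ten differences change by no more than 1.8 kcal/mol; of 447 pairs with a lower member at B3LYP-D3(BJ)/def2-SVP, that member is still the lower at B3LYP-D3(BJ)/def2-TZVP in 411, the other one in none, and the call is too close in 36; this pair is part of that count.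

For a pair of the class that was not counted, no correction is applied: the difference at B3LYP-D3(BJ)/def2-SVP is taken over at B3LYP-D3(BJ)/def2-TZVP, and eight times out of ten that misses by 1.8 kcal/mol or less; of the 447 ranked pairs the ranking survives in 411; one reaction energy alone shifts by 9.5 kcal/mol in the median, at least double the 1.1 kcal/mol of a difference; agreement between the two settings is counted; the accuracy of either level is a separate matter.

This pair's own difference changes by 1.5 kcal/mol between the two settings, within the rule's 1.8 kcal/mol; the ranking is the same both times: the difluoromethyl member lies lower at B3LYP-D3(BJ)/def2-SVP and at B3LYP-D3(BJ)/def2-TZVP.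

How often such an estimate holds was counted on some computed cases of the class; for further cases it may hold less often.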